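Looking at the two structures, the forecaster thought of a cycloaddition. It reasoned that the four-carbon chain of the chlorinated diene should close onto the ring double bond of the methylated enone.

Reading the drawings for myself: partner A is `[CH2:4]=[CH:5]/[CH:2]=[CH:8]/Cl`, which bears C2, C4, C5 and C8, and partner B is `C[C:6]1=[CH:3]CCC1=O`, which bears C3 and C6. The reaction is `Cl/[CH:8]=[CH:2]/[CH:5]=[CH2:4].C[C:6]1=[CH:3]CCC1=O>>C[C@:6]12C(=O)CC[C@H:3]1[CH2:4][CH:5]=[CH:2][C@H:8]2Cl`. Two new bonds are needed. C4-C3 forms and C8-C6 forms. The reacting atoms make a ring of six atoms at the saddle point, and the approach is endo. C4 is a plain methylene end. C3 carries one hydrogen. C8 carries the chlorine. C6 carries the methyl group and is joined to the carbonyl carbon, so in the product it has four carbon neighbours.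

The forecaster reasoned that the two new bonds would not be equivalent. It expected C4-C3 to be the easier one, since both of its ends would be open and the enone's beta carbon should be the most electron-poor site. It expected C8-C6 to trail, since both of its ends would be encumbered by substituents. The forecaster concluded that C4-C3 should sit near the usual cycloaddition distance and that C8-C6 should be stretched beyond it. On the energy, the forecaster argued that making a quaternary centre and bringing the methyl group past the chlorine would push the barrier up, while it thought that the dispersion-corrected functional in the gas phase would keep the barrier moderate. With one bond hardly started and the ring still unlike the product, the forecaster expected an early transition state.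

Now the geometry from the calculation, taken bond by bond. The optimised saddle point has C4-C3 at 2.03 Å at the transition state. On that distance: the forecast of 2.15 Å for C4-C3 was 0.12 Å too long, which counts as a hit. The other contact comes out as C8-C6 at 2.55 Å. The forecast of 2.60 Å for C8-C6 was 0.05 Å too long, which counts as a hit. For reference, the finished ring shows C4-C3 at 1.53 Å at the product end of the path and C8-C6 at 1.55 Å.

Next question for my notes: how far has each bond come at the saddle point? A definition is needed here: by bond order is meant the Wiberg bond order in the IAO basis, at B3LYP-D3(BJ)/def2-SVP. In those terms, C4-C3 has covered 49% of the way to its product bond order at the transition state, and C8-C6 has covered 22% of the way to its product bond order. As a single figure, the two forming bonds have made 36% of their change in bond order on average. The calculation also assigns a synchronicity of 0.63 at the transition state. Where the saddle point sits on the path: the blind forecast that the transition state would be early holds: this is an early transition state.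

What does reaching that geometry cost each molecule? The convention comes before any energy: what follows is electronic energy at PBE0-D3(BJ)/def2-TZVP on geometries from B3LYP-D3(BJ)/def2-SVP in the gas phase wherever nothing else is named, with each barrier counted from the separated molecules. Bending the partners into their saddle-point shapes is uneven: the electronic distortion energy of partner A at B3LYP-D3(BJ)/def2-SVP in the gas phase, 19.8 kcal/mol, is larger than that of partner B, 13.2 kcal/mol. Set against this cost is an electronic interaction energy of -19.6 kcal/mol between the two distorted partners at the transition state at B3LYP-D3(BJ)/def2-SVP in the gas phase.

How high is the climb, then? At the level of the geometry optimisation the result is a barrier of 13.3 kcal/mol in electronic energy above the separated molecules at B3LYP-D3(BJ)/def2-SVP in the gas phase. The product side is reached with a reaction energy in electronic energy between the separate, relaxed molecules of the two sides at PBE0-D3(BJ)/def2-TZVP//B3LYP-D3(BJ)/def2-SVP in the gas phase that comes to -38.5 kcal/mol. The single point on the same geometries yields a barrier of 15.6 kcal/mol in electronic energy above the separated molecules at PBE0-D3(BJ)/def2-TZVP//B3LYP-D3(BJ)/def2-SVP in the gas phase. For the height of the climb, the blind forecast of 20.0 kcal/mol for the barrier in electronic energy above the separated molecules at PBE0-D3(BJ)/def2-TZVP//B3LYP-D3(BJ)/def2-SVP in the gas phase was 4.4 kcal/mol too high.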